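Let me start with what the forecaster had in front of it. It could see the structures, the bonds that change, the level, the medium and the question. It could see no number of the calculation. I take that seat for a moment and read the drawing the same way.

The reaction as drawn is `c1coc([CH2:4][OH:1])n1.COC[C:7](C)=[O:8]>>c1coc([CH:4]=[O:1])n1.COC[C@@H:7](C)[OH:8]`. As drawn, from left to right, this step is an uncatalysed transfer of two hydrogens from an alcohol to a carbonyl group. Partner A is `[OH:1][CH2:4]c1ncco1`, which bears O1, C4, H1 and H4, and partner B is `COC[C:7](C)=[O:8]`, which bears C7 and O8.

Now I go through the atoms, one at a time. C4 carries O1, and H1 sits on O1. H4 sits on C4. C4 is attached to a five-membered ring that holds one oxygen and one nitrogen. In the other molecule C7 carries a methyl group and a methoxymethyl group, and O8 is double-bonded to C7. As drawn, H4-C7 and H1-O8 form, and H4-C4 and O1-H1 break. C4-O1 rises to a double bond. C7-O8 drops to a single bond. So H4 has to travel from carbon to carbon, and H1 has to travel from oxygen to oxygen. I commit to that reading and move on.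

What did the forecaster make of it? It reasoned that the two partners would line up in a cyclic arrangement. It reasoned that the two transfers would have to run in one neutral cyclic transition state, because no metal or acid would polarise the carbonyl group. The forecaster judged that arrangement to be costly, since a carbon-hydrogen bond would have to break, one that it mistook for unactivated but that in fact sits next to both the aromatic ring and O1. It guessed a value for the barrier above the complex of the two partners. The forecaster expected a step close to thermoneutral, and it pictured H4 about midway between C4 and C7, with H4-C7 a little the longer. It thought the proton motion would be less advanced than the hydride motion at the saddle. It expected O1-H1 to be stretched there and still unbroken. Overall it expected a central transition state.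

Now I turn to the computed path. The path has a single stage. The saddle point has a single imaginary frequency of 1483i cm-1. Which atoms carry that motion? Of the stretching of the four forming and breaking bonds in the imaginary mode, O1-H1 makes up 30%. Of the stretching of the four forming and breaking bonds in the imaginary mode, H1-O8 makes up 28%.

I take the geometry next, starting with the hydrogen that travels between the carbons. The optimised structure has an H4-C7 distance of 1.35 Å at the transition state. The forecast of 1.42 Å for H4-C7 proved 0.07 Å too long, which counts as a hit. On the other side of that hydrogen, C4 starts with an H4-C4 distance of 1.11 Å at the reactant end of the path and arrives at an H4-C4 distance of 1.35 Å at the transition state.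

Now the other hydrogen. It starts on O1 with an O1-H1 distance of 0.98 Å at the reactant end of the path, and the saddle point carries an O1-H1 distance of 1.22 Å at the transition state. The forecast of 1.10 Å for O1-H1 proved 0.12 Å too short. Across the gap, O8 meets that hydrogen with an H1-O8 distance of 1.17 Å.

I leave the lengths now. The bond orders are of Wiberg's kind, in the IAO basis and the charges are IAO charges, at B3LYP-D3(BJ)/def2-SVP. The two bonds that break show H4-C4 with a bond order of 0.46 at the transition state and O1-H1 with a bond order of 0.41. Along the path H4-C4 and O1-H1 change together. The bond order of H4-C7 at the transition state, 0.44, and that of H1-O8, 0.46, are about the same. The two carbon-oxygen bonds stand at C4-O1 with a bond order of 1.32 at the transition state and C7-O8 with a bond order of 1.28. On average the four forming and breaking bonds stand at 49% of their change in bond order. H4-C7, H1-O8, H4-C4 and O1-H1 are about equally far along at the transition state. The blind forecast that the transition state would be central holds: this is a central transition state.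

Where does the charge go? On C7 I find a charge of 0.42 e on C7 at the reactant end of the path, then a charge of 0.27 e on C7 at the transition state. On C4 I find a charge of -0.04 e on C4 at the reactant end of the path, then a charge of 0.11 e on C4 at the transition state. Partner A has given up 0.17 e of charge at the transition state, and partner B has taken up 0.17 e of charge at the transition state.

That leaves the energy, and I want it in parts. Here the level is ωB97M-V/def2-TZVP//B3LYP-D3(BJ)/def2-SVP in the gas phase, energies are told in electronic energy and a barrier is measured from the complex of the two partners, save where something else is named. The gap from the HOMO of partner A to the LUMO of partner B at B3LYP-D3(BJ)/def2-SVP, 6.5 eV, and the gap from the HOMO of partner B to the LUMO of partner A at B3LYP-D3(BJ)/def2-SVP, 6.4 eV, are about the same. The cost of bending each molecule into its saddle shape comes next. The electronic distortion energy of partner A at B3LYP-D3(BJ)/def2-SVP in the gas phase, 53.0 kcal/mol, is larger than that of partner B, 16.2 kcal/mol. The 53.0 kcal/mol of electronic energy to distort partner A, the 16.2 kcal/mol of electronic energy to distort partner B and the electronic interaction energy of -49.2 kcal/mol between them add up to the barrier of 20.0 kcal/mol in electronic energy above the separated molecules at B3LYP-D3(BJ)/def2-SVP in the gas phase. Beside it stands a 33.9 kcal/mol barrier in electronic energy above the complex of the two partners at B3LYP-D3(BJ)/def2-SVP in the gas phase. The depth of the complex is no sharp number here: in a double-zeta basis close partners borrow each other's basis functions, and that lowers both the complex and the transition state by a few kcal/mol against the separated molecules.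

How do the two ends of the path compare? The computed step has a 9.7 kcal/mol reaction energy in electronic energy between the minima at the two ends of the path at ωB97M-V/def2-TZVP//B3LYP-D3(BJ)/def2-SVP in the gas phase. At this level and between these minima, the result lies uphill of the forecaster's guess of a step close to thermoneutral, though that need not be so for the separated molecules.

Does a continuum medium move the climb? I check one polar case. At B3LYP-D3(BJ)/def2-SVP, in electronic energy, the SMD (solvation model based on density) continuum model of acetonitrile in place of the gas phase moves the barrier, counted from the separated molecules, by 0.3 kcal/mol: the two values count as about the same. I check one apolar case as well. At B3LYP-D3(BJ)/def2-SVP, in electronic energy, the SMD (solvation model based on density) continuum model of toluene in place of the gas phase moves the barrier, counted from the separated molecules, by 0.9 kcal/mol: the two values count as about the same.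

One question remains, and it is the one I set out with: how high is the climb from the complex? In the calculation the climb comes out as a 39.9 kcal/mol barrier in electronic energy above the complex of the two partners at ωB97M-V/def2-TZVP//B3LYP-D3(BJ)/def2-SVP in the gas phase. The blind forecast of 38.0 kcal/mol for the barrier in electronic energy above the complex of the two partners at ωB97M-V/def2-TZVP//B3LYP-D3(BJ)/def2-SVP in the gas phase proved 1.9 kcal/mol too low, which counts as a hit.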